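`Brc1ccc(C2([S@H+:8][SiH2-:5])CC2)cc1`

On the reacting sulfur S8 of the reactant sit three partners: the hydrogen H8, the silicon Si5 with its two further hydrogens, and a saturated ring carbon. The reaction as drawn is `Brc1ccc(C2([S@H+:8][SiH2-:5])CC2)cc1>>Brc1ccc(C2([S:8][SiH3:5])CC2)cc1`. The step drawn here, read from left to right, is a shift of a hydrogen from sulfur to silicon in the Lewis adduct of a silylene with a single thiol molecule, the second half of the insertion into the S-H bond, computed in the gas phase. The saturated ring is a cyclopropane, a ring of three carbons. Its carbon attached to sulfur also bears a para-bromophenyl group. In the reactant, S8 carries a formal positive charge and Si5 a formal negative charge. H8 and Si5 are both attached to S8 in the reactant, so the new partner of H8 is a direct neighbour of its old one. The S8-H8 bond breaks and the Si5-H8 bond forms, and H8 passes from S8 to Si5. The product carries no formal charge: S8 is bonded to Si5 and to the ring carbon, and Si5 bears three hydrogens. Nothing was optimised in a solvent model: the gas-phase geometries are kept, and the energy in such a model is computed on them as they are; the zero of every barrier is the reactant at its lowest located minimum; every barrier here is an electronic energy at B3LYP-D3(BJ)/def2-SVP. This step's barrier is 15.2 kcal/mol in the gas phase and 19.2 kcal/mol in a conductor-like polarizable continuum model of acetonitrile; the shift with the change of medium is +4.0 kcal/mol. Among the steps counted for the class, 141 in all, the same change of medium shifts the barrier by +3.7 kcal/mol in the median, and by +2.8 kcal/mol to +4.6 kcal/mol in eight of ten; this step belongs to those counted and lies within that span. As for a further step of this class, the barrier in the conductor-like model of acetonitrile is estimated as the one in the gas phase plus 3.7 kcal/mol, plus or minus 0.9 kcal/mol, the farthest that the span runs from its median; the margin is as wide as the shift scatters in the class and says nothing of a model's accuracy. For the step at hand, 15.2 kcal/mol plus 3.7 kcal/mol gives 18.9 kcal/mol, beside 19.2 kcal/mol computed in the conductor-like model of acetonitrile; the two lie 0.3 kcal/mol apart, inside the margin; with nothing added the gap would be 4.0 kcal/mol.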